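`CN1[CH2:4][CH:5]=[CH:6][CH2:3]1>>Cn1[cH:4][cH:5][cH:6][cH:3]1.[H][H]`

`CN1[CH2:4][CH:5]=[C:6](Oc2ccccc2)[CH2:3]1>>Cn1[cH:4][cH:5][c:6](Oc2ccccc2)[cH:3]1.[H][H]`

The two reactions drawn here belong to one class: read from left to right, each is a loss of dihydrogen from a five-membered ring (a 1,4-elimination across the ring).

Same in both: the ring and the reacting atoms. The hydrogen member and the phenoxy member each start from a five-membered ring made of one nitrogen and four carbons, C4, C5, C6 and C3, with a methyl group on the nitrogen. C4 and C3 are the two ring carbons bonded to that nitrogen, and each is a methylene carbon. C5 and C6 are joined by the ring's double bond. The hydrogens that leave are H4 on C4 and H3 on C3. One bond forms, H4-H3, and two break, H4-C4 and C3-H3. Within the ring, C5-C6 drops to a single bond, while C4-C5 and C6-C3 each rise to a double bond.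

The one change is the group on C6: a hydrogen in the hydrogen member, a phenoxy group in the phenoxy member, with its oxygen bridging C6 and a phenyl ring. C6 keeps this group throughout. It sits next to C3, an atom that loses a bond, and C5 stands between it and C4. The products are dihydrogen and a pyrrole ring that keeps its methyl group on nitrogen, with the phenoxy group still on C6 in the phenoxy member.

For either member a barrier is the height above the reactant at its lowest located minimum; one set of geometries, from the gas phase, serves both media; electronic energy and the level B3LYP-D3(BJ)/def2-SVP apply to every barrier here; at 1.0 kcal/mol or less a gap counts as too close to call.

In the gas phase, the hydrogen member has a barrier of 45.2 kcal/mol and the phenoxy member one of 47.0 kcal/mol, a gap of 1.8 kcal/mol with the hydrogen member as the lower.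

The hydrogen member's barrier stands at 43.9 kcal/mol and the phenoxy member's at 45.9 kcal/mol in a conductor-like polarizable continuum model of acetonitrile; the hydrogen member's is the lower by 2.0 kcal/mol.

Set against the gas phase, the conductor-like model of acetonitrile moves the hydrogen member's barrier by -1.3 kcal/mol and the phenoxy member's by -1.1 kcal/mol; the gap between the two, counted as the phenoxy member's barrier less the hydrogen member's, changes from +1.8 kcal/mol to +2.0 kcal/mol, by 0.2 kcal/mol.

With 213 pairs of 178 reactions of this class counted, the same change of medium moves a barrier by 0.6 kcal/mol in the median and a pair's gap by 0.1 kcal/mol, sizes without sign; eight of ten gaps move by 0.2 kcal/mol or less; of the 60 pairs whose gap is called in the gas phase, the order in the conductor-like model of acetonitrile is the same in 53, the reverse in none and too close to call in 7; the count takes in this pair too.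

Turning to a further pair of the class, carry the gap over from the gas phase to the conductor-like model of acetonitrile unchanged and allow 0.2 kcal/mol, which covers eight cases of ten; a barrier by itself moves by 0.6 kcal/mol in the median, at least twice as far as a gap (0.1 kcal/mol); how true the continuum model is lies outside these numbers.

This pair's own move of the gap, 0.2 kcal/mol, lies within the 0.2 kcal/mol that covers eight cases of ten; the order of the two holds, with the hydrogen member the lower in the gas phase as in the conductor-like model of acetonitrile.

How often such an estimate holds was counted on some computed cases of the class; for further cases it may hold less often.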